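Which bonds have to change in `C[C:2]1=[CH:9][CH2:3][CH2:11][CH:7]=[C:6]1c1ccco1.[CH2:10]=[CH2:5]>>C[c:2]1[cH:9][cH:3][cH:11][cH:7][c:6]1-c1ccco1.[CH3:10][CH3:5]`, and what barrier does the calculation find for that step?

The bonds to make are H3-C10 and H11-C5; the bonds to break are H3-C3 and C11-H11. As drawn, from left to right, this step is a transfer of two hydrogens from a dihydroarene to an alkene, drawn as one step. The dihydroarene is a six-membered carbon ring, running C2, C9, C3, C11, C7, C6, with its two double bonds at C2-C9 and C7-C6. C2 carries a methyl group, and C6 carries a furan ring joined through the carbon next to its oxygen. C9 and C7 each hold one hydrogen. C3 and C11 are neighbouring methylene carbons joined by the single bond C3-C11: C3 holds H3 and a second hydrogen, and C11 holds H11 and a second hydrogen. The alkene is ethene, with the double bond C10-C5 and two hydrogens on each carbon. In ethane, the one product, C10-C5 drops to a single bond, and C10 and C5 each bear three hydrogens. The other product has a new benzene ring: C3-C11, C3-C9 and C11-C7 gain double-bond character, and C3 and C11 each bear one hydrogen.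

On geometries from B3LYP-D3(BJ)/def2-SVP throughout: electronic energies in the gas phase, with barriers from the separated molecules. +4.0 kcal/mol: by so much this step's barrier moves from B3LYP-D3(BJ)/def2-SVP, 23.8 kcal/mol, to B3LYP-D3(BJ)/def2-TZVP, 27.8 kcal/mol. In its class 50 steps are computed alike, median move +4.1 kcal/mol; between +3.5 kcal/mol and +4.9 kcal/mol fall eight of ten moves: this step lies inside that span. For a next step of this class computed alike, add the class's median to its barrier at B3LYP-D3(BJ)/def2-SVP and allow 0.8 kcal/mol either way for the barrier at B3LYP-D3(BJ)/def2-TZVP: no fewer than eight of ten counted steps lay within the allowance. With nothing added this step's barriers at B3LYP-D3(BJ)/def2-SVP and at B3LYP-D3(BJ)/def2-TZVP lie 4.0 kcal/mol apart; after the median is added the sum, 27.9 kcal/mol, stands 0.1 kcal/mol away, within the allowance. This step belongs to the 50 steps counted. With the geometries unchanged, a better level, ωB97M-V/def2-TZVP, gives this step a barrier of 34.9 kcal/mol.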